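For the step `C[Se@:1](=[O:9])[C@:6]1(c2cccnc2)CC[CH2:3]1>>C[Se:1][OH:9].c1cncc([C:6]2=[CH:3]CC2)c1`, which bonds change, and where does this step stand in its class? As drawn, from left to right, this step is a selenoxide syn elimination.

H3-O9 has to form, while H3-C3 and C6-Se1 have to break: H3 passes from C3 to O9, and Se1 leaves C6 with O9 still attached. Se1-O9 drops to a single bond, and C3-C6 rises to a double bond.

The reactant is built on a cyclobutane ring. C6 is the ring carbon that bears Se1, and it also bears a pyridine ring, joined through a ring carbon two bonds from the pyridine nitrogen. Se1 carries a methyl group and a double bond to O9 as well as its bond to C6. C3 is a ring methylene carbon bonded directly to C6, and H3 is one of its two hydrogens.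

The product side has two separate molecules. One is methaneselenenic acid, in which Se1 is bonded to the methyl group and to O9, and O9 bears the former H3. The other is a cyclobutene whose double bond joins C3 and C6. In it, C6 bears the pyridine ring and C3 bears one hydrogen.

The energies are electronic, in the gas phase; by reaction energy is meant the difference between the separate, relaxed molecules of the two sides; the geometries come from B3LYP-D3(BJ)/def2-SVP and stay the same at both levels. This step's reaction energy is 3.2 kcal/mol at M06-2X/def2-TZVP and 5.0 kcal/mol at ωB97M-V/def2-TZVP; the shift is +1.8 kcal/mol. Among the 99 steps counted for this class, the median shift is +1.0 kcal/mol, with eight of ten between +0.6 kcal/mol and +1.4 kcal/mol; this step is among those counted and lies over that span. Given a further step of the class, the reaction energy at ωB97M-V/def2-TZVP is estimated as the one at M06-2X/def2-TZVP plus 1.0 kcal/mol, with a margin of 0.4 kcal/mol, that span's farthest reach from its median; such a margin covers the move from one level to the other and says nothing of the error left at the second. On this step: 3.2 kcal/mol plus 1.0 kcal/mol gives 4.2 kcal/mol; at ωB97M-V/def2-TZVP the calculation gives 5.0 kcal/mol; the difference, 0.8 kcal/mol, is outside the margin.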